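The methoxy member: `CO[C:4]1=[C:2](C)[CH2:3][S:9](=O)(=O)[CH2:6]1>>CO[C:4]([C:2](C)=[CH2:3])=[CH2:6].O=[S:9]=O`. The methoxycarbonyl member: `COC(=O)[C:4]1=[C:2](C)[CH2:3][S:9](=O)(=O)[CH2:6]1>>COC(=O)[C:4]([C:2](C)=[CH2:3])=[CH2:6].O=[S:9]=O`.

The pair shown is made of two reactions of a single class: each time, from left to right as drawn, a cheletropic loss of sulfur dioxide from a 3-sulfolene to a diene.

Both reactions begin with one molecule, a five-membered ring holding a sulfonyl group, and both end with two molecules: an open-chain diene and sulfur dioxide. On the left-hand side of each, the ring runs C4, C2, C3, S9, C6 and back to C4, with the ring double bond between C4 and C2 and two oxygens on S9. On the right-hand side, S9 stands in the sulfur dioxide, bonded to its two oxygens and to no carbon, and the diene chain reads C3, C2, C4, C6. C3-S9 and C6-S9 are gone, so the ring is open. C3-C2 rises to a double bond, C4-C6 rises to a double bond, and C2-C4 drops to a single bond. The one group that differs stands on C4: the methoxy member has a methoxy group there, bound through its oxygen, and the methoxycarbonyl member has a methoxycarbonyl group, bound through its carbonyl carbon. C4 is itself an atom whose bonds change, so on each side the group sits on such an atom: a ring carbon on the left, and on the right the diene carbon carrying the new C4-C6 double bond.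

The four numbers rest on the structures optimised at B3LYP-D3(BJ)/def2-SVP; what is compared throughout is the electronic reaction energy in the gas phase; a difference of 1.0 kcal/mol or less is too close to call; above that, the lower reaction energy is the more negative or less positive one; a reaction energy is, for both members, the difference between the separate, relaxed molecules of the two sides, left-hand side subtracted from right-hand side.

At B3LYP/def2-SVP the methoxy member shows a reaction energy of -1.5 kcal/mol, the methoxycarbonyl member one of 6.3 kcal/mol; the difference comes to 7.8 kcal/mol, and the lower value belongs to the methoxy member.

The methoxy member has a reaction energy of 5.0 kcal/mol at B3LYP-D3(BJ)/def2-SVP, the methoxycarbonyl member one of 12.8 kcal/mol: the methoxy member is lower in reaction energy by 7.8 kcal/mol.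

The difference, the methoxycarbonyl member's reaction energy less the methoxy member's, is what a formal exchange would cost or give: the methoxycarbonyl member's reaction forwards together with the methoxy member's backwards.

The methoxy member's reaction energy shifts by +6.5 kcal/mol between B3LYP/def2-SVP and B3LYP-D3(BJ)/def2-SVP; the methoxycarbonyl member's shifts by +6.5 kcal/mol; the difference is +7.8 kcal/mol both times: unchanged to the tenth.

For this class the count runs over 438 pairs, which draw on 294 reactions: the median sizes are 7.8 kcal/mol for the shift of a reaction energy and 0.4 kcal/mol for the change of a difference; in eight pairs out of ten the change stays at 1.1 kcal/mol or less; for the 334 pairs that can be ranked at B3LYP/def2-SVP, the ranking at B3LYP-D3(BJ)/def2-SVP is the same in 312, reversed in none and too close to call in 22; this pair is one of the pairs counted for the class.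

If a further pair from the class is to be judged, the difference at B3LYP/def2-SVP serves as the estimate at B3LYP-D3(BJ)/def2-SVP, to within 1.1 kcal/mol eight times out of ten; the lower member stays the lower in 312 of 334 pairs that can be ranked; one reaction energy alone shifts by 7.8 kcal/mol in the median, at least double the 0.4 kcal/mol of a difference; the accuracy of either level is not what these counts test.

The rule holds exactly here: the difference is the same to the tenth at both settings; and the methoxy member keeps the lower reaction energy from B3LYP/def2-SVP to B3LYP-D3(BJ)/def2-SVP.

How often such an estimate holds was counted on some computed cases of the class; for further cases it may hold less often.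

Oxidised sulfur needs a larger basis than def2-SVP. With the geometries unchanged, a better level, ωB97M-V/def2-TZVP, gives reaction energies of +14.5 kcal/mol for the methoxy member and +21.9 kcal/mol for the methoxycarbonyl member.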